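Start with the drawing, `CC(=O)[C:9]1=[C:2](Cl)[C@H:5]2CC[C@@H:4]1[C:6]2=[O:1]>>CC(=O)[C:9]1=[CH:4]CC[CH:5]=[C:2]1Cl.[C-:6]#[O+:1]`: C9 carries an acetyl group, and C2, its partner across the ring double bond, carries a chlorine. C5 stands next to C2 and C4 stands next to C9; both are bridgehead carbons with one hydrogen each. Between the bridgeheads runs a one-carbon bridge, C6, a ketone carbon with O1 on it, and on the other side runs a bridge of two methylene groups. So the skeleton is bicyclic: a six-membered ring made of C9, C2, C5, the two methylene carbons and C4, spanned by C6.

What has to happen to reach the right-hand side? C6 and O1 leave as carbon monoxide, and the six-membered ring stays behind with two double bonds in it. Bookkeeping: two bonds break, C5-C6 and C4-C6. C5-C2 rises to a double bond, C9-C4 rises to a double bond, and C2-C9 drops to a single bond. So C2 and C9 end up as the inner carbons of the diene, still carrying the chlorine and the acetyl group, and C4 and C5 are its outer ends, each with its hydrogen. The methylene bridge and the acetyl group stay as drawn. C6-O1, a double bond in the ketone, is the triple bond of carbon monoxide on the right. C5-C6 and C4-C6 are two distinct bonds as drawn: C5 has the chlorine-bearing carbon beside it, C4 the acetyl-bearing one. C4 and C5 are stereocentres in the reactant, and neither is one in the product.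

How high is this step?

No structure was relaxed in a solvent: each number there rests on single points at the gas-phase geometries and is set against the gas phase; energies are electronic, at B3LYP-D3(BJ)/def2-SVP, the barrier counted from the minimum at the reactant end of the path; 0.5 kcal/mol or less counts as about the same. For this loss of carbon monoxide the calculation gives a barrier of 35.9 kcal/mol in the gas phase. Acetonitrile raises the barrier by 1.5 kcal/mol in the conductor-like model and raises it by 2.7 kcal/mol in SMD. Toluene raises the barrier by 0.8 kcal/mol in the conductor-like model and raises it by 2.0 kcal/mol in SMD. Acetonitrile leaves the barrier 0.7 kcal/mol above where toluene leaves it, both in the conductor-like model. By charge is meant the IAO charge. The labelled atoms are C2 and C9 of the ring double bond, the bridgeheads C4 and C5, and the carbonyl pair C6 and O1: at them C5-C6 and C4-C6 break, C5-C2 and C9-C4 rise to double bonds, C2-C9 drops to a single bond, and C6-O1 goes from the double bond of the ketone to the triple bond of carbon monoxide. Signs aside, the labelled atoms bear 0.40 e less charge at the transition state than at the reactant end of the path. Of every 100 steps computed alike whose labelled atoms bear over 0.10 e less charge, signs aside, at the transition state, acetonitrile in the conductor-like model lowers the barrier in 31, leaves it about the same in 36 and raises it in 33: this step is one of the 33 with the higher barrier; in SMD acetonitrile raises this step's barrier.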